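`CC(=O)[N-:8]/[N+:6](C)=[N:4]/C1CC1.Br[C:3]#[CH:9]>>CC(=O)[N:8]1[N:6](C)[N:4](C2CC2)[C:3](Br)=[CH:9]1`

`CC(=O)[N-:8]/[N+:6](C)=[N:4]/C1CC1.Cl[C:3]#[CH:9]>>CC(=O)[N:8]1[N:6](C)[N:4](C2CC2)[C:3](Cl)=[CH:9]1`

The two reactions shown share their class: either one, taken from left to right as drawn, is a 1,3-dipolar cycloaddition of an azimine to an alkyne.

The one change is on C3: the bromo member has bromine there, the chloro member has chlorine. On the left-hand side of each reaction stand two molecules. One is the azimine, a chain of N8, N6 and N4, with an acetyl group on N8, a methyl group on N6 and a cyclopropyl group on N4; N8 carries the negative formal charge, N6 the positive one, and N4-N6 is a double bond. The other is the alkyne, with C3 triple-bonded to C9 and a hydrogen on C9.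

Each right-hand side is a single neutral molecule built on a five-membered ring of three nitrogen atoms and two carbon atoms. In both reactions the new bonds are N4-C3 and N8-C9, and these two close the ring. No bond is gone as drawn: N4-N6 drops to a single bond, C3-C9 is a double bond on the right-hand side, and the two formal charges are gone. The changed group stands on an atom whose bonds change, on both sides: on the left-hand side the bromine or chlorine is on C3 at the end of the triple bond, and on the right-hand side it is on the ring carbon C3, bonded to N4 and C9.

Lower means further towards the negative; at 1.0 kcal/mol or less apart, two reaction energies are too close to call; the reaction energies compared come from the single level B3LYP-D3(BJ)/def2-SVP, for the gas phase; reactants and products keep the structures optimised at B3LYP-D3(BJ)/def2-SVP, where their harmonic frequencies are computed as well; right-hand side less left-hand side, taken between the separate, relaxed molecules of the two sides: that is either member's reaction energy; free energy is meant at 298.15 K, with each molecule as an ideal gas at 1 atm; two molecules end as one in both reactions: translation and rotation are given up for vibration, a loss of entropy that the free energy counts and the electronic energy does not.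

In electronic energy, -68.1 kcal/mol is computed as the reaction energy of the bromo member, -70.2 kcal/mol as that of the chloro member, so that the chloro member lies 2.1 kcal/mol lower.

In free energy the bromo member shows a reaction energy of -51.1 kcal/mol, the chloro member one of -53.2 kcal/mol: the chloro member is lower in reaction energy by 2.1 kcal/mol.

Run the chloro member's reaction forwards and the bromo member's backwards, on paper: the energy of that exchange is the chloro member's reaction energy less the bromo member's.

From electronic energy to free energy, +17.0 kcal/mol is the shift of the bromo member's reaction energy and +17.0 kcal/mol that of the chloro member's; the difference is -2.1 kcal/mol both times: unchanged to the tenth.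

For 570 pairs from 377 reactions of the class, one reaction energy shifts by 17.1 kcal/mol and a pair's difference by 0.7 kcal/mol (median sizes); in eight pairs out of ten the difference changes by 1.3 kcal/mol at most; 447 pairs can be ranked in electronic energy, and in free energy the ranking is unchanged in 418, reversed in 1 and lost, as too close, in 28; this pair is part of that count.

If the pair is a new one of this class, estimate the difference in free energy by the one in electronic energy; eight times out of ten the two lie within 1.3 kcal/mol; in 418 of the 447 ranked pairs the lower member stays the same; for a single reaction energy the median shift is 17.1 kcal/mol, two times the difference's 0.7 kcal/mol or more; the counts compare one setting with the other and give no verdict on the harmonic treatment.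

The rule holds exactly here: the difference is the same to the tenth at both settings; the ranking is the same both times: the chloro member lies lower in electronic energy and in free energy.

How often such an estimate holds was counted on some computed cases of the class; for further cases it may hold less often.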